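`c1c2c(=O)[c:3]([O:9]C(=O)C)[c:2]([o:1]c2ccc1OC)-[c:8]1[c:6]2[cH:5]cccc2s[cH:4]1`

We begin with the groups flanking the bond C8-C2 in `c1c2c(=O)[c:3]([O:9]C(=O)C)[c:2]([o:1]c2ccc1OC)-[c:8]1[c:6]2[cH:5]cccc2s[cH:4]1`. On one side stands a benzothiophene joined through C8, and on the other a chromone with a methoxy group on its benzo ring and an acetate on C3. Both geometries and energies stem from a neural network potential, OrbMol v2. Of the four atoms beside the axis, C4 bears a hydrogen, C6 belongs to a fused ring, O1 is bare and C3 bears an ester oxygen. C4 lies between C8 and the sulfur, and C3 lies between C2 and the ketone carbon of the pyranone ring. The step is a biaryl-type turn through the plane. H4 sits on C4, H5 sits on the benzo carbon bonded to C6, and O9 links C3 to the acetyl group. The drawing leaves us several questions, and we write them on the board. Which atoms face each other when the rings pass through the plane? How near do the two edges come? Does the bond C8-C2 stretch, and does the angle at C2 open? What does the passage cost? We now walk the turn point by point. The angle between the two ring planes moves from about 50° through 4° in the transition state to about 40°. At the transition state C6 faces O1 and C4 faces C3. The torsion angle C6-C8-C2-C3 measures -176° in the transition structure. Where C6 passes O1, the nearest approach is H5···O1 at 2.22 Å. On the edge where C4 faces C3, the closest contact at the transition state is H4···O9 at 2.20 Å. C8-C2 keeps the value 1.47 Å from start to end. The potential stands in for ωB97M-V with def2-TZVPD. At the start the angle C8-C2-C3 is 125°, at the saddle point 128°, at the end 126°. Energies are gas-phase electronic energy, measured from the starting minimum. We read off a 2.3 kcal/mol barrier for this passage. The barrier comes from a single initial conformer. The end lies at 0.3 kcal/mol against the start, which counts as level. The passage with C6 facing C3 was not computed.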